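Student: How do I work out what happens when the carbon group changes places in this molecule, and how high the barrier is?

Let us put it as a proper problem. The step is `C=[C:3]([C-:8]=[NH2+:4])/[C:7](O)=C/C>>C=[C:3]=[C:8](/[C:7](O)=C/C)[NH2:4]`. On the convention: energies are given in electronic energy at B3LYP-D3/TZVP in the gas phase, unless something else is named, and a barrier is counted from the reactant as the data set optimised it on its own. The RGD1 data set reports no path followed from this saddle point at a DFT level; it assigned the saddle point to this reaction with a trained classifier; the energies, at B3LYP-D3/TZVP, are the set's own, and the bond orders and charges are ours, at B3LYP-D3(BJ)/def2-SVP on the set's geometries. The data set lists this step in the opposite direction: the side told here as the reactant is the one that it lists as the product, and the barrier told here is counted from the data set's own energies of the saddle point and of that side. Wanted are the barrier of this step and the lengths of the breaking and the forming bond at the transition state.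

Now the solution, and we begin with the drawn structures. In the reactant, C3 carries three carbon neighbours: a terminal methylene group, the carbon C8, and the carbon C7. C7 is the carbon of the side chain that bears the hydroxyl group and is doubly bonded to a carbon with a methyl group. C8 is drawn with a negative formal charge and a double bond to N4, which is drawn with a positive formal charge and two hydrogens. In the product, the side chain stands on C8, N4 is a plain amino group on C8, and C3 sits in the middle of two cumulated double bonds, one to the methylene group and one to C8.

Which bonds change, then? C7-C3 breaks. C7-C8 forms. In the drawing, C8-N4 drops to a single bond, and C8-C3 rises to a double bond. The side chain as a whole shifts from one carbon to its neighbour, so the three reacting carbons C3, C7 and C8 make a ring of three atoms at the saddle point.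

Where does C7 stand between its two partners in that ring? The calculation gives C7-C3 at 1.72 Å and C7-C8 at 1.72 Å at the transition state.

How far has each of the two bonds changed there? A word on terms: by bond order is meant the Wiberg bond order in the IAO basis, by charge the IAO charge, at B3LYP-D3(BJ)/def2-SVP on the data set's geometries. The calculation gives a bond order of 0.58 for C7-C3 at the transition state and a bond order of 0.59 for C7-C8. As shares of the whole change, C7-C3 has made 43% of its change in bond order, and C7-C8 has made 58% of its change in bond order. Comparing the two, at the transition state, C7-C3 is less advanced than C7-C8. On the average, the two forming and breaking bonds have made 51% of their change in bond order on average at the transition state, and this is a central transition state.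

What of the two bonds that only change their order? For these the calculation gives a bond order of 1.26 for C8-N4 at the transition state and a bond order of 1.45 for C8-C3.

Does the shifting carbon carry charge at the saddle point? The calculation puts 0.22 e on C7, beside -0.07 e on C8 and 0.05 e on C3.

How high is the climb? The calculation gives a 41.7 kcal/mol barrier in electronic energy at B3LYP-D3/TZVP in the gas phase (above the reactant as the data set optimised it on its own). How do the two sides compare in energy? The calculation gives a reaction energy of -17.1 kcal/mol in electronic energy at B3LYP-D3/TZVP in the gas phase (between the molecules of the two sides, each as the data set optimised it on its own). And the way back? For that the calculation gives a reverse barrier in electronic energy at B3LYP-D3/TZVP in the gas phase (above the product as the data set optimised it on its own) that comes to 58.8 kcal/mol.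

Answer: a barrier of 41.7 kcal/mol in electronic energy at B3LYP-D3/TZVP in the gas phase (above the reactant as the data set optimised it on its own); C7-C3 at 1.72 Å and C7-C8 at 1.72 Å at the transition state.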